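Start with the bonds in `N#C[C:4]1(C#N)[CH2:3][N:8]1c1ccc(C2CC2)cc1>>N#C[C-:4](C#N)[N+:8](c1ccc(C2CC2)cc1)=[CH2:3]`: C4-C3 breaks and N8-C3 rises to a double bond. On the left I see a three-membered ring of one nitrogen and two carbons. One ring carbon carries both cyano groups, the other is a methylene, and the nitrogen carries a phenyl ring that bears a cyclopropyl group. On the right the ring is gone: C4 holds the cyano groups and the formal negative charge, N8 holds the aryl group and the formal positive charge, and C3 is a methylene end. The step drawn here, read from left to right, is a ring opening of an aziridine to an azomethine ylide.

Before I plan anything around this step, I want a price for it. How high is the barrier to breaking C4-C3, and how far does that number differ from one level to the next? What does each level say about the two ends of the step? The saddle point and the minima on both sides were optimised at B3LYP-D3(BJ)/def2-SVP in the gas phase; the two further levels, B3LYP/6-31G(d) and M06-2X/6-311+G(d,p), are single points on those same structures. Energies are given in electronic energy at B3LYP-D3(BJ)/def2-SVP in the gas phase, unless something else is named, and a barrier is counted from the reactant at its lowest located minimum.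

At the level of the geometries, the step faces a 24.0 kcal/mol barrier in electronic energy above the reactant at its lowest located minimum at B3LYP-D3(BJ)/def2-SVP in the gas phase. The first single point on those structures gives a 25.1 kcal/mol barrier in electronic energy above the reactant at its lowest located minimum at B3LYP/6-31G(d)//B3LYP-D3(BJ)/def2-SVP in the gas phase. The second single point brings a 31.8 kcal/mol barrier in electronic energy above the reactant at its lowest located minimum at M06-2X/6-311+G(d,p)//B3LYP-D3(BJ)/def2-SVP in the gas phase.

Now the two ends of the step, the ring against the opened form. The level of the geometries has a -2.4 kcal/mol reaction energy in electronic energy between the separate, relaxed molecules of the two sides at B3LYP-D3(BJ)/def2-SVP in the gas phase. The first single point has a -0.1 kcal/mol reaction energy in electronic energy between the separate, relaxed molecules of the two sides at B3LYP/6-31G(d)//B3LYP-D3(BJ)/def2-SVP in the gas phase. The second single point has a 5.4 kcal/mol reaction energy in electronic energy between the separate, relaxed molecules of the two sides at M06-2X/6-311+G(d,p)//B3LYP-D3(BJ)/def2-SVP in the gas phase.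

Back to the barrier, this time as a shift from the level of the geometries, with the single points in the same order. On the first single point, set against B3LYP-D3(BJ)/def2-SVP, B3LYP/6-31G(d)//B3LYP-D3(BJ)/def2-SVP raises the barrier, counted from the reactant at its lowest located minimum, by 1.1 kcal/mol, both in electronic energy in the gas phase. On the second single point, set against B3LYP-D3(BJ)/def2-SVP, M06-2X/6-311+G(d,p)//B3LYP-D3(BJ)/def2-SVP raises the barrier, counted from the reactant at its lowest located minimum, by 7.8 kcal/mol, both in electronic energy in the gas phase.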